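Groups at the reacting atoms, read off the drawing: `[H]/N=[C:1](\N)[C:3](=C)C.N[NH2:9]>>C=[C:3](C)[NH:9]N.[H]/N=[CH:1]\N`. C1 carries a doubly bonded imine nitrogen and an amino group, and its third neighbour is C3. C3 is an alkene carbon with a methylene end and a methyl group. N9 sits in hydrazine and carries H9, a second hydrogen and the other nitrogen. This step is classed by the bonds that change in it: a carbon-hydrogen bond forms, a carbon-nitrogen bond forms, a carbon-carbon bond breaks and a hydrogen-nitrogen bond breaks; the other members are steps that start from two molecules, taken from a public data set and computed anew, that share this pattern. In the steps of one class the same bonds change and the same ones share an atom; the members have at most 10 non-hydrogen atoms. One molecule is an amidine, with an isopropenyl group joined to C1 through C3; the other is hydrazine, whose N9-H9 bond is the one it gives up. Two bonds break: C1-C3, which parts the amidine carbon from the isopropenyl group, and N9-H9, which parts H9 from its nitrogen. Two bonds form: C1-H9 and C3-N9. At the saddle point C1, C3, N9 and H9 are the reacting atoms, in a ring of four atoms. Two neutral molecules come out. In one, C3 now bears N9, and N9 now bears a single hydrogen beside the other nitrogen, which gives a hydrazine with an isopropenyl group on it. In the other, formamidine, C1 now bears the former H9 where C3 stood. Barriers from the separated molecules, in electronic energy, in the gas phase, on geometries optimised at B3LYP-D3(BJ)/def2-SVP. Between B3LYP/def2-SVP and B3LYP-D3(BJ)/def2-SVP this step's barrier moves by -5.9 kcal/mol: from 68.2 kcal/mol to 62.3 kcal/mol. Over 90 steps of the class, computed alike, that change has a median of -6.2 kcal/mol; its middle eight tenths run from -7.7 kcal/mol to -4.5 kcal/mol: this step lies inside that span. For a next step computed alike expect the barrier at B3LYP-D3(BJ)/def2-SVP within 1.7 kcal/mol of its barrier at B3LYP/def2-SVP plus the class's median: of the steps counted, eight of ten or more bear that out. With nothing added this step's barriers at B3LYP/def2-SVP and at B3LYP-D3(BJ)/def2-SVP lie 5.9 kcal/mol apart; the class's median added gives a sum of 62.0 kcal/mol, 0.3 kcal/mol away: within the allowance. This step is one of the 90 steps counted.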